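In `N#C[C:3]1=[C:8](C#N)[C@@:10]2(C3OCCO3)[CH:7]=[CH:4][C@@H:2]1[CH2:1][CH2:5]2>>N#C[c:3]1[c:8](C#N)[c:10](C2OCCO2)[cH:7][cH:4][cH:2]1.[CH2:1]=[CH2:5]` the two bonds that have to break are C10-C5 and C2-C1, and every other change among the labelled atoms is one of bond order.

The step drawn here, read from left to right, is a retro-Diels-Alder loss of an alkene from a bicyclooctadiene to an arene.

What is the starting molecule? It is a bicyclic diene with two bridgehead carbons, C2 and C10, joined by three bridges of two carbon atoms each. One bridge runs through C3 and C8, which share a double bond. The second runs through C4 and C7, which also share a double bond. The third runs through the methylene carbons C1 and C5, which share a single bond. C2 is bonded to C3, C4 and C1, and C10 is bonded to C8, C7 and C5. Any two bridges make up a six-membered ring, and the ring through C2, C3, C8, C10, C7 and C4 holds both double bonds.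

What sits at the reacting atoms? C3 and C8 each carry a cyano group. C10 carries a five-membered cyclic acetal with two oxygen atoms, attached through the carbon between those oxygens, and so C10 has four carbon neighbours and bears no hydrogen. C2, C4 and C7 carry one hydrogen each, and C1 and C5 carry two each.

What becomes of the remaining bonds? C1-C5 rises to a double bond. C10-C8, C10-C7, C3-C2 and C2-C4 each gain double-bond character, while C8-C3 and C4-C7, the two drawn double bonds, give up theirs.

What is new in the products? C2, C3, C8, C10, C7 and C4 now form a benzene ring, with the cyano groups on neighbouring C3 and C8, the acetal on C10, and hydrogen on C7, C4 and C2. C1 and C5 make up ethene, a separate molecule.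

B3LYP-D3(BJ)/def2-SVP, gas phase, for energies, geometries and harmonic frequencies alike; in this class one molecule passes through the saddle point, and both barriers count from the reactant at its lowest located minimum.

The energy that vibrations keep at absolute zero, the zero-point energy, differs between starting point and saddle point: that difference is added.

In electronic energy 31.2 kcal/mol, with zero-point energy 28.5 kcal/mol: this reaction's correction comes to -2.7 kcal/mol.

Four in five of 113 counted reactions of the class show a correction from -3.0 kcal/mol to -2.5 kcal/mol, median -2.7 kcal/mol.

A margin of 0.3 kcal/mol around the electronic barrier less 2.7 kcal/mol took in at least four in five of these reactions: keep it for a further reaction.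

Here: 31.2 kcal/mol less 2.7 kcal/mol leaves 28.5 kcal/mol, against 28.5 kcal/mol computed: 0.0 kcal/mol apart, inside the margin.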